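I start with the groups around the reacting atoms in `C[C:5]1=[C:3](OC(F)(F)F)[C@H:2]2CC[C@@H:7]1[C:8]2=[O:9]>>C[C:5]1=[CH:7]CC[CH:2]=[C:3]1OC(F)(F)F.[C-:8]#[O+:9]`. C8 is the ketone carbon: it carries O9 and bridges C2 and C7. C2 and C7 each carry one hydrogen. A chain of two methylene groups links them as well. C3 sits next to C2 and bears the trifluoromethoxy group. C5 sits next to C7 and bears the methyl group. C3 and C5 share the drawn double bond of the reactant.

Now the bookkeeping. C2-C8 breaks. C7-C8 breaks. That frees C8 and O9 as `[C-]#[O+]`, and C8-O9 rises to a triple bond. C2-C3 rises to a double bond. C5-C7 rises to a double bond. C3-C5 drops to a single bond. What remains is the diene `CC1=CCCC=C1OC(F)(F)F`, with a ring of six atoms. As drawn, from left to right, this step is a cheletropic loss of carbon monoxide from a cyclic ketone to a diene.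

I have the bonds, and now I need the energies. How high is the saddle point on the way to the two products? What does the reaction energy come to? How far does each number differ from level to level?

The saddle point and the minima on both sides were optimised at B3LYP-D3(BJ)/def2-SVP, and every other level here is a single point on those geometries. The level is B3LYP-D3(BJ)/def2-SVP in the gas phase and the energies are given in electronic energy, unless something else is named; a barrier is counted from the reactant at its lowest located minimum.

I begin at the geometry's own level. The calculation finds a barrier in electronic energy above the reactant at its lowest located minimum at B3LYP-D3(BJ)/def2-SVP in the gas phase that comes to 34.4 kcal/mol. For the two sides of the step I note a reaction energy in electronic energy between the separate, relaxed molecules of the two sides at B3LYP-D3(BJ)/def2-SVP in the gas phase that comes to 10.6 kcal/mol.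

I take the two levels that share a basis set, then the remaining one. For B3LYP/6-31G(d), I write down a barrier in electronic energy above the reactant at its lowest located minimum at B3LYP/6-31G(d)//B3LYP-D3(BJ)/def2-SVP in the gas phase that comes to 33.6 kcal/mol. The step itself comes with a reaction energy in electronic energy between the separate, relaxed molecules of the two sides at B3LYP/6-31G(d)//B3LYP-D3(BJ)/def2-SVP in the gas phase that comes to 6.5 kcal/mol. I check the shift: set against B3LYP-D3(BJ)/def2-SVP, B3LYP/6-31G(d)//B3LYP-D3(BJ)/def2-SVP moves the barrier, counted from the reactant at its lowest located minimum, by 0.8 kcal/mol, which counts as about the same, both in electronic energy in the gas phase.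

Next I have a barrier in electronic energy above the reactant at its lowest located minimum at M06-2X/6-31G(d)//B3LYP-D3(BJ)/def2-SVP in the gas phase that comes to 36.1 kcal/mol. The two sides are set apart by a reaction energy in electronic energy between the separate, relaxed molecules of the two sides at M06-2X/6-31G(d)//B3LYP-D3(BJ)/def2-SVP in the gas phase that comes to 9.1 kcal/mol. Again the shift: set against B3LYP-D3(BJ)/def2-SVP, M06-2X/6-31G(d)//B3LYP-D3(BJ)/def2-SVP raises the barrier, counted from the reactant at its lowest located minimum, by 1.7 kcal/mol, both in electronic energy in the gas phase.

The remaining one yields a barrier in electronic energy above the reactant at its lowest located minimum at ωB97M-V/def2-TZVP//B3LYP-D3(BJ)/def2-SVP in the gas phase that comes to 37.3 kcal/mol. For the step I note a reaction energy in electronic energy between the separate, relaxed molecules of the two sides at ωB97M-V/def2-TZVP//B3LYP-D3(BJ)/def2-SVP in the gas phase that comes to 7.1 kcal/mol. I close with the shift: set against B3LYP-D3(BJ)/def2-SVP, ωB97M-V/def2-TZVP//B3LYP-D3(BJ)/def2-SVP raises the barrier, counted from the reactant at its lowest located minimum, by 2.9 kcal/mol, both in electronic energy in the gas phase.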